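What are the bonds that have to be made and broken in `C[Si-:9](C)[S@@H+:1]CC1CCC1>>C[SiH:9](C)[S:1]CC1CCC1`?

Two bonds are at stake: Si9-H1 forms and S1-H1 breaks. The step drawn here, read from left to right, is a shift of a hydrogen from sulfur to silicon in the Lewis adduct of a silylene with a single thiol molecule, the second half of the insertion into the S-H bond, computed in the gas phase.

Start on the left, with the single molecule `C[Si-:9](C)[SH+:1]CC1CCC1`. It is drawn with two formal charges on neighbouring atoms: a negative charge on Si9 and a positive charge on S1. At S1, H1 stands beside a cyclobutylmethyl group, and that sulfur has three bonds as drawn. Si9 has three bonds as drawn as well. On the right stands again a single molecule, `C[SiH:9](C)[S:1]CC1CCC1`. Here the former H1 is bonded to Si9, next to the two methyl groups, and that silicon has four bonds. S1 has two bonds and carries no hydrogen. H1 is the one atom whose bonding partner differs between the two sides. Both Si9 and S1 are neutral as drawn on the right, and the molecule is neutral overall on each side.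

Throughout this class one molecule becomes another; the two reaction energies told here are taken between the reactant and the product, each at its lowest located minimum, as the product side's energy less the reactant side's; everything here is at B3LYP-D3(BJ)/def2-SVP in the gas phase, the geometries and harmonic frequencies too; each species counts as an ideal gas at 1 atm, 298.15 K; what is called the entropy term is minus the temperature times the change of entropy: plus where entropy is lost, minus where it is gained. This step has an electronic reaction energy of -51.6 kcal/mol; in free energy it stands at -50.8 kcal/mol: a correction of +0.8 kcal/mol. The entropy term alone comes to +0.4 kcal/mol: as many molecules leave as entered, and what changes is mostly vibration; the rest of the correction, +0.4 kcal/mol, is zero-point energy and thermal enthalpy. Over all 17,607 computed steps in which one molecule becomes another, whatever their class, none larger than 26 non-hydrogen atoms, the median of the corrections is +0.1 kcal/mol and four in five fall between -1.6 kcal/mol and +3.1 kcal/mol; a step of an unknown class can go by the rule by the count of molecules: its electronic reaction energy alone, with a margin of 3.0 kcal/mol. Among 141 counted steps of this class the median correction is +1.3 kcal/mol; +0.5 kcal/mol to +2.2 kcal/mol holds four in five; this step's own correction lies inside that range. To estimate the reaction energy in free energy of a further step of this class, add 1.3 kcal/mol to its electronic reaction energy and allow a margin of 0.9 kcal/mol (how far that range reaches from its median: at least four in five of the counted steps stay within that margin); the two margins come from how far the corrections scatter; the error of the level itself is in neither; a class whose margin is over half of its median (0.9 kcal/mol on 1.3 kcal/mol) settles the correction's sign in four cases of five and leaves its size between +0.5 kcal/mol and +2.2 kcal/mol: the sign carries over, the amount does not. Here the rule by the count of molecules leaves -51.6 kcal/mol as it stands, and the calculation gives -50.8 kcal/mol: a gap of 0.8 kcal/mol, inside that rule's margin of 3.0 kcal/mol. The class's rule on this step: -51.6 kcal/mol plus 1.3 kcal/mol gives -50.3 kcal/mol, which lies 0.5 kcal/mol from the computed -50.8 kcal/mol, inside the class's margin of 0.9 kcal/mol; here the class's rule comes nearer.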